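For the reaction `C[CH:7]=[N+:6]=[N-:3].CC(=O)[C:1]1=[CH:5]C(=O)C=CC1=O>>CC(=O)[C@:1]12C(=O)C=CC(=O)[C@H:5]1[N:3]=[N:6][C@@H:7]2C`, which bonds are made and broken, what sits at the reacting atoms, and what barrier does the step have?

The step drawn here, read from left to right, is a 1,3-dipolar cycloaddition of a diazo compound to an alkene.

Two bonds have to be made, C7-C1 and N3-C5, and none is broken outright as drawn. Of the double bonds, C7-N6 drops to a single bond and C1-C5 drops to a single bond. N6-N3 is drawn as a double bond on both sides of the arrow.

The diazo compound is diazoethane, a chain of C7, N6 and N3. C7 carries a methyl group and one hydrogen. N6, in the middle, bears the formal positive charge, and the terminal N3 bears the formal negative charge and has no other substituent.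

The alkene is an acetyl-substituted benzoquinone: a six-membered ring with two ring carbonyl groups, each carbonyl carbon standing between two carbon-carbon double bonds. C1-C5 is the double bond that reacts. The other one lies between two unlabelled carbons, carries only hydrogens and is drawn unchanged. C1 carries the acetyl group and is bonded to one ring carbonyl carbon, and it has no hydrogen. C5 carries one hydrogen and is bonded to the other ring carbonyl carbon. The pairing as drawn joins the carbon end of the diazo unit to the acetyl-bearing C1 and the nitrogen end to the hydrogen-bearing C5.

New in the product is a five-membered ring of C1, C5, N3, N6 and C7, fused to the six-membered ring along C1-C5 and free of formal charges. C1 now has four carbon neighbours, C5 bears N3 beside its hydrogen, and C1, C5 and C7 are stereocentres as drawn.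

Both barriers are electronic energies in the gas phase, counted from the complex of the two partners, on geometries from B3LYP-D3(BJ)/def2-SVP. From the separated molecules this step's barrier at B3LYP-D3(BJ)/def2-SVP reads -0.4 kcal/mol: the minus sign means that the saddle point lies below them; they first bind to a complex 10.9 kcal/mol below them, and from that complex the barriers here are counted. The depth of the complex is no sharp number here: in a double-zeta basis close partners borrow each other's basis functions, and that lowers both the complex and the transition state by a few kcal/mol against the separated molecules.

This step's barrier reads 10.5 kcal/mol at B3LYP-D3(BJ)/def2-SVP and 11.0 kcal/mol at B3LYP-D3(BJ)/def2-TZVP, a move by +0.5 kcal/mol. For that change the class's median is +1.0 kcal/mol over 674 steps computed alike; eight of ten lie between +0.4 kcal/mol and +1.7 kcal/mol; this step lies inside that span. What to allow for on a next step of this class computed alike: 0.7 kcal/mol around the barrier at B3LYP-D3(BJ)/def2-SVP with the class's median added, as in eight of ten or more of these steps. For this step the sum is 11.5 kcal/mol and the barrier at B3LYP-D3(BJ)/def2-TZVP 11.0 kcal/mol: 0.5 kcal/mol apart, within the allowance; with nothing added the two barriers lie 0.5 kcal/mol apart; this step is one of the 674 steps counted.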